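`CO[C:4]1=[CH:3][C@H:5](c2cccnc2)[C:1]1=O`

A methoxy group sits on C4, a pyridine ring sits on C5, and C1 carries the ketone oxygen: `CO[C:4]1=[CH:3][C@H:5](c2cccnc2)[C:1]1=O>>CO[C:4](/[CH:3]=[CH:5]\c1cccnc1)=[C:1]=O`. The step drawn here, read from left to right, is an electrocyclic ring opening of a cyclobutenone to a vinylketene.

The starting molecule is built on a four-membered carbon ring, which runs C1, C4, C3, C5 and back to C1. C1 is the carbonyl carbon, bonded within the ring to C4 and C5. C4 and C3 share the ring's carbon-carbon double bond. C4 holds the methoxy group through its oxygen, and that places the oxygen-bearing alkene carbon directly beside the carbonyl carbon. C3 carries one hydrogen and no other group. C5 is the saturated carbon of the ring and a drawn stereocentre, with one hydrogen and the pyridine ring on it. The pyridine is attached through a ring carbon that has one other carbon between it and the ring nitrogen, and no bond to that nitrogen changes.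

The ring opens at C1-C5, the single bond between the carbonyl carbon and the carbon that holds the pyridine. C1-C5 breaks. C1-C4 rises to a double bond. C3-C5 rises to a double bond. C4-C3 drops to a single bond.

The product is an open chain. C1 now has double bonds to C4 and to its oxygen, and C4 bears the methoxy group and C3. The new C3-C5 double bond is drawn with C4 and the pyridine ring on the same side, and C5 is no longer a stereocentre.

Electronic energies in the gas phase, barriers from the minimum at the reactant end of the path; both levels on geometries from B3LYP-D3(BJ)/def2-SVP. This step's barrier reads 30.3 kcal/mol at B3LYP/def2-SVP and 29.2 kcal/mol at B3LYP-D3(BJ)/def2-SVP, a move by -1.1 kcal/mol. For that change the class's median is -0.6 kcal/mol over 91 steps computed alike; eight of ten lie between -1.0 kcal/mol and -0.3 kcal/mol; this step lies under the lower end of that span. For a next step of this class computed alike: add the class's median to the barrier at B3LYP/def2-SVP and allow for 0.4 kcal/mol: so near the sum came to the barrier at B3LYP-D3(BJ)/def2-SVP in eight of ten or more of these steps. Tried on this step: 29.7 kcal/mol expected, 29.2 kcal/mol found at B3LYP-D3(BJ)/def2-SVP: off by 0.5 kcal/mol, outside the allowance.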